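Start with what sits on the atoms that react. `Br/[CH:8]=[CH:5]/[CH:1]=[CH2:7]` is an open-chain diene of four carbons. C8, at one end, carries a bromine and one hydrogen; C5 and C1, in the middle of the chain, carry one hydrogen each; C7, at the other end, is an unsubstituted methylene end. The bromine is the one substituent on the chain, and it stands directly on a reacting atom. The double bond between C8 and C5 is drawn trans.

The partner, `CC(C)[CH:9]=[O:6]`, is an aldehyde. Its carbonyl carbon C9 carries one hydrogen and an isopropyl group, joined through the branching carbon of that group. The carbonyl oxygen O6 carries no substituent.

The two molecules join at both ends of the diene. The bromine-bearing end bonds to the aldehyde carbon, so C8-C9 forms. The methylene end bonds to the aldehyde oxygen, so C7-O6 forms. These two new bonds close a ring. In the same step, C9-O6 drops to a single bond, C8-C5 drops to a single bond, C1-C7 drops to a single bond, and C5-C1 rises to a double bond.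

The product is `CC(C)[C@@H:9]1[C@@H:8](Br)[CH:5]=[CH:1][CH2:7][O:6]1`, a cyclic ether. Its six-membered ring holds five carbons and one oxygen, and going round from the oxygen the atoms run O6, C9, C8, C5, C1, C7. The ring keeps one carbon-carbon double bond, at the place that was the middle of the diene. The bromine stays on C8, now a ring carbon next to that double bond. The isopropyl group stays on C9, now a ring carbon next to the oxygen. The two groups therefore sit on neighbouring ring carbons, and both of these carbons are drawn as stereocentres. C7 is a ring methylene bonded to the oxygen.

For this reaction's class there is a card, counted over 36 reactions that we computed ourselves; as drawn, each is a hetero-Diels-Alder reaction of a diene with a heterodienophile, and each has a path that joins its two ends; all of them are computed here along the path that takes the exo approach, and pair butadiene or a 1-substituted open-chain diene with an aliphatic aldehyde. Energies are electronic energies at ωB97M-V/def2-TZVP//B3LYP-D3(BJ)/def2-SVP in the gas phase; a barrier counts from the separated molecules. The card's median barrier is 27.4 kcal/mol, and eight of ten of its barriers lie between 21.1 kcal/mol and 30.8 kcal/mol. How far such an estimate carries, the members show: left out in turn and given the median of the others, they are missed by 2.8 kcal/mol on the mean; for 50% of them the estimate lies within two kcal/mol. For this reaction the estimate, the median of the other members, is 27.4 kcal/mol. Computed for this reaction itself, the barrier is 27.5 kcal/mol. Among the card's barriers this one lies inside the span that holds eight of ten. The estimate missed by 0.1 kcal/mol, too low; that is smaller than the card's mean error of 2.8 kcal/mol. At the saddle point, C8-C9 measures 2.00 Å to 2.19 Å in eight of ten of the card's reactions, 2.08 Å by the card's estimate and 2.11 Å in the calculation; C7-O6 measures 1.87 Å to 2.05 Å in eight of ten of the card's reactions, 1.99 Å by the card's estimate and 1.96 Å in the calculation. By how far its bonds have changed, this is a central transition state.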